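`Br[C:9]([CH:6]=[CH2:1])=[CH2:5].CCC(=O)/[CH:2]=[CH:3]\C`

The reacting atoms form a ring of six atoms, running C1, C6, C9, C5, C2, C3 and back to C1. The reaction joins these atoms as drawn: `Br[C:9]([CH:6]=[CH2:1])=[CH2:5].CCC(=O)/[CH:2]=[CH:3]\C>>CCC(=O)[C@@H:2]1[CH2:5][C:9](Br)=[CH:6][CH2:1][C@@H:3]1C`. As drawn, from left to right, this step is a Diels-Alder reaction. C1-C3 and C5-C2 are the two new bonds. C6-C9 rises to a double bond, while C1-C6, C9-C5 and C3-C2 each drop to a single bond. The bromine stays on C9, the propanoyl group on C2 and the methyl group on C3. The saddle point between the two ends of the path is endo, with the propanoyl group as reference group, and has that group's carbonyl s-cis to the reacting C3-C2 double bond.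

How high is the barrier at this saddle point? Does one saddle point carry one number or several? From where is the count made, and what becomes of the number when the level changes on the same geometries?

Energies are given in electronic energy at ωB97M-V/def2-TZVP//B3LYP-D3(BJ)/def2-SVP in the gas phase and a barrier is counted from the separated molecules, unless something else is named. In the calculation, the saddle point carries a barrier of 19.6 kcal/mol in electronic energy above the separated molecules at ωB97M-V/def2-TZVP//B3LYP-D3(BJ)/def2-SVP in the gas phase. The two partners also form a complex, and this minimum offers a second starting point for the count. The same saddle point has a barrier of 23.1 kcal/mol in electronic energy above the complex of the two partners at ωB97M-V/def2-TZVP//B3LYP-D3(BJ)/def2-SVP in the gas phase. The distance between the two zeros can also be stated at the level of the geometries. Counted from the complex of the two partners the barrier in electronic energy at B3LYP-D3(BJ)/def2-SVP in the gas phase is 4.7 kcal/mol higher than counted from the separated molecules. Keep basis-set superposition in mind: with a double-zeta basis, partners that sit close use each other's basis functions, so the complex and the saddle point both come out a few kcal/mol too low relative to the separated molecules.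

The next question concerns the level, with every geometry held fixed. On the geometries optimised at B3LYP-D3(BJ)/def2-SVP, the saddle point's and those of the minima on both sides, the barrier in electronic energy above the separated molecules in the gas phase comes to 13.2 kcal/mol at B3LYP-D3(BJ)/def2-SVP, 14.4 kcal/mol at PBE0-D3(BJ)/def2-TZVP, 20.4 kcal/mol at ωB97X-D/def2-TZVP and 19.6 kcal/mol at ωB97M-V/def2-TZVP. Two shifts measure the distance from the geometry's own level. From B3LYP-D3(BJ)/def2-SVP to PBE0-D3(BJ)/def2-TZVP//B3LYP-D3(BJ)/def2-SVP the barrier, counted from the separated molecules, rises by 1.2 kcal/mol; both barriers are in electronic energy in the gas phase. Likewise, from B3LYP-D3(BJ)/def2-SVP to ωB97X-D/def2-TZVP//B3LYP-D3(BJ)/def2-SVP the barrier, counted from the separated molecules, rises by 7.2 kcal/mol; both barriers are in electronic energy in the gas phase.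

Where does the step lead? The path ends at the product `CCC(=O)[C@@H:2]1[CH2:5][C:9](Br)=[CH:6][CH2:1][C@@H:3]1C`, with the bromine still on C9. The step has a -42.7 kcal/mol reaction energy in electronic energy between the minima at the two ends of the path at ωB97M-V/def2-TZVP//B3LYP-D3(BJ)/def2-SVP in the gas phase. The path has a -39.7 kcal/mol reaction energy in electronic energy between the minima at the two ends of the path at B3LYP-D3(BJ)/def2-SVP in the gas phase.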